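Look at what sits around the reacting carbon. In `c1coc([C:1](=[O:8])[SiH3:9])n1`, C1 carries three groups: the carbonyl oxygen O8, a silyl group through Si9, and an oxazol-2-yl ring joined at the ring carbon between the ring oxygen and the ring nitrogen. The second compound, `Fc1ccc([C:1](=[O:8])[SiH3:9])cc1`, has the same carbonyl and silyl group, with a 4-fluorophenyl ring in place of the oxazol-2-yl ring. The reaction as drawn is `c1coc([C:1](=[O:8])[SiH3:9])n1>>c1coc([C:1][O:8][SiH3:9])n1`. The silyl group walks from carbon to oxygen: Si9-O8 forms, Si9-C1 breaks, and C1-O8 drops to a single bond. The 4-fluorophenyl member makes the same move. The one change stands directly on C1, an atom that loses a bond, and the fluorine sits across the ring from the point of attachment.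

The forecaster reasoned that the electron pair of the breaking carbon-silicon bond would stay largely on C1. Any ring able to steady growing electron density there should bring the barrier down. The oxazol-2-yl ring should do this well, with its ring nitrogen placed next to the attachment carbon. The forecaster judged the 4-fluorophenyl ring a much weaker acceptor. It thought that this ring would also steady the starting carbonyl compound. The forecaster concluded that the oxazol-2-yl member would have the lower barrier, and it expected a definite gap between the two.

Unless something else is named, an energy here is an electronic energy at ωB97M-V/def2-TZVP on geometries from B3LYP-D3(BJ)/def2-SVP in the gas phase, and a barrier is counted from the reactant at its lowest located minimum. On the ordering of the two barriers, the blind forecast that the oxazol-2-yl member would have the lower barrier does not hold: the barrier in electronic energy above the reactant at its lowest located minimum at ωB97M-V/def2-TZVP//B3LYP-D3(BJ)/def2-SVP in the gas phase for the oxazol-2-yl member, 33.5 kcal/mol, is higher than that for the 4-fluorophenyl member, 27.9 kcal/mol. With the ring on C1 swapped, the barrier in electronic energy above the reactant at its lowest located minimum at ωB97M-V/def2-TZVP//B3LYP-D3(BJ)/def2-SVP in the gas phase of the 4-fluorophenyl member lies 5.6 kcal/mol below that of the oxazol-2-yl member. The blind forecast of 3.0 kcal/mol for the gap by which the oxazol-2-yl member would lie below the other, both barriers taken in electronic energy above the reactant at its lowest located minimum at ωB97M-V/def2-TZVP//B3LYP-D3(BJ)/def2-SVP in the gas phase, came out 8.6 kcal/mol too large.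

Charges are IAO charges and bond orders are Wiberg bond orders in the IAO basis, at B3LYP-D3(BJ)/def2-SVP. Now the transition states themselves. The ring sits on C1. The next bond to ask about is Si9-C1. In the optimised structures, Si9-C1 at the transition state of the 4-fluorophenyl member, 2.05 Å, is longer than that bond at the transition state of the oxazol-2-yl member, 2.01 Å. The other bond at the moving silicon is Si9-O8, and here Si9-O8 at the transition state of the 4-fluorophenyl member, 1.82 Å, is shorter than that bond at the transition state of the oxazol-2-yl member, 1.86 Å. The transition state is central in both members.

The step ends at `[SiH3]O[C]c1ncco1` for the first compound and at `Fc1ccc([C]O[SiH3])cc1` for the second. For these two end points, the reaction energy in electronic energy between the separate, relaxed molecules of the two sides at ωB97M-V/def2-TZVP//B3LYP-D3(BJ)/def2-SVP in the gas phase for the oxazol-2-yl member, 28.7 kcal/mol, is higher than that for the 4-fluorophenyl member, 25.6 kcal/mol. The same calculation, at the level used for the geometries, has it that the barrier in electronic energy above the reactant at its lowest located minimum at B3LYP-D3(BJ)/def2-SVP in the gas phase for the oxazol-2-yl member, 39.4 kcal/mol, is higher than that for the 4-fluorophenyl member, 34.6 kcal/mol.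

Charges come next. The two members are about the same in the charge on Si9 and the charge on C1, all at the transition state. O8 is the atom receiving the silicon. The charge on O8 at the transition state of the 4-fluorophenyl member, -0.48 e, is more negative than that at the transition state of the oxazol-2-yl member, -0.44 e. Does the charge on O8 go along with the barrier in this pair? In this pair the lower barrier in electronic energy above the reactant at its lowest located minimum at ωB97M-V/def2-TZVP//B3LYP-D3(BJ)/def2-SVP in the gas phase goes with the more negative charge on O8 at the transition state.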